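`C[Si](C)(C)C[C:1]1=[CH:2][CH2:6][C:8](=[O:7])[C@@H:3]1C`

What has to happen to the bonds in this reaction, and how high is its barrier?

Start with the two bonds that have to break, C3-C8 and C6-C8, and keep the whole reaction in view: `C[Si](C)(C)C[C:1]1=[CH:2][CH2:6][C:8](=[O:7])[C@@H:3]1C>>C[Si](C)(C)C/[C:1](=[CH:3]/C)[CH:2]=[CH2:6].[C-:8]#[O+:7]`. No new connection between atoms forms here, so the rest of the work is a change of bond order among atoms that are already joined.

Look at the reactant, `C[C@H:3]1[C:8](=[O:7])[CH2:6][CH:2]=[C:1]1C[Si](C)(C)C`, atom by atom. It is a five-membered ring, running C1, C2, C6, C8, C3 and back to C1. C8 is the carbonyl carbon and carries O7 through a double bond. Its two ring neighbours are C6, a methylene carbon, and C3, which bears a methyl group and one hydrogen and is a stereocentre as drawn. Across the ring from C8 stands the double bond C1-C2: C2 bears one hydrogen, and C1 carries a methylene group with the trimethylsilyl group on it. That side chain stays as it is from one end of the reaction to the other.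

Now make the cuts. Once C3-C8 and C6-C8 break, C8 has nothing left but O7, and the pair leaves as carbon monoxide, `[C-:8]#[O+:7]`. C8-O7, a double bond in the ring ketone, is a triple bond there. C3 and C6 have each lost a bond, and the four carbons C3, C1, C2 and C6 remain as an open chain. C3-C1 rises to a double bond. C2-C6 rises to a double bond. C1-C2 drops to a single bond. The one double bond in the middle of the chain gives way to two at its ends, and what remains is the diene `[CH2:6]=[CH:2]/[C:1](=[CH:3]\C)C[Si](C)(C)C`. C3 is no longer a stereocentre: it is a doubly bonded carbon with its methyl group and its hydrogen. All of these changes belong to the same step.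

How high, then, is the barrier of this step?

Energies are electronic, at B3LYP-D3(BJ)/def2-SVP; the barrier is counted from the minimum at the reactant end of the path; each number in a solvent rests on single points at the gas-phase geometries and is set against the gas phase; 0.5 kcal/mol or less counts as about the same. The calculation gives this step a barrier of 56.0 kcal/mol in the gas phase. For acetonitrile, the conductor-like model raises the barrier by 2.0 kcal/mol; SMD raises it by 3.3 kcal/mol. For toluene, the conductor-like model raises the barrier by 1.1 kcal/mol; SMD raises it by 2.5 kcal/mol. In the conductor-like model the barrier comes out 0.9 kcal/mol higher in acetonitrile than in toluene. By charge is meant the IAO charge. The labelled atoms are C1, C2, C3, C6 and C8 of the ring and O7 of the carbonyl group; at them C3-C8 and C6-C8 break, C3-C1 and C2-C6 rise to double bonds, C8-O7 rises to a triple bond and C1-C2 drops to a single bond. Signs aside, the labelled atoms bear 0.44 e less charge at the transition state than at the reactant end of the path. In every 100 steps computed alike whose labelled atoms bear over 0.10 e less charge, signs aside, at the transition state, acetonitrile in the conductor-like model lowers the barrier in 31, raises it in 34 and leaves it about the same in 35: this step belongs to the 34 with the higher barrier; in SMD acetonitrile raises this step's barrier.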